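What does "the barrier" mean for the step `[CH:9]#[N+:4][NH-:7].Clc1ccc(C[C:5]#[CH:8])cc1>>Clc1ccc(C[c:5]2[nH:7][n:4][cH:9][cH:8]2)cc1`, and how high is it?

C5 carries a methylene group leading to the chlorophenyl ring, and C8 carries a hydrogen. At the other partner, C9 and N7 each carry a hydrogen, N7 bears a formal negative charge, and N4 between them bears a formal positive charge. Two bonds form, C9-C8 and N7-C5, and they close a five-membered ring. The step drawn here, read from left to right, is a 1,3-dipolar cycloaddition of a nitrile imine to an alkyne.

The forecaster judged the unsubstituted dipole small and reactive. The forecaster reasoned that the methylene group would insulate the chlorophenyl ring from C5. The forecaster also reasoned that trading two pi bonds for two sigma bonds would release energy, and that the dipole would shed its high-energy charge separation. The new ring should add further stabilisation.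

The setting, unless another is named: electronic energy, ωB97M-V/def2-TZVP//B3LYP-D3(BJ)/def2-SVP, the gas phase, with a barrier measured from the separated molecules. The calculation gives a 7.7 kcal/mol barrier at ωB97M-V/def2-TZVP//B3LYP-D3(BJ)/def2-SVP in the gas phase, in electronic energy, above the separated molecules. The blind forecast of 10.0 kcal/mol for the barrier in electronic energy above the separated molecules at ωB97M-V/def2-TZVP//B3LYP-D3(BJ)/def2-SVP in the gas phase turned out 2.3 kcal/mol too high.

The kinds of energy now follow one another from this bare electronic value. Zero-point energy brings an 8.8 kcal/mol barrier at ωB97M-V/def2-TZVP//B3LYP-D3(BJ)/def2-SVP in the gas phase, in electronic energy with zero-point energy, above the separated molecules. The enthalpy of activation is the difference in enthalpy between the saddle point and the starting molecules, with thermal energy included. For enthalpy the saddle point shows an 8.3 kcal/mol barrier at ωB97M-V/def2-TZVP//B3LYP-D3(BJ)/def2-SVP in the gas phase, in enthalpy, above the separated molecules. Free energy comes out as a 20.3 kcal/mol barrier at ωB97M-V/def2-TZVP//B3LYP-D3(BJ)/def2-SVP in the gas phase, in free energy (harmonic, 1 atm), above the separated molecules. The treatment of the low modes leads to a 20.9 kcal/mol barrier at ωB97M-V/def2-TZVP//B3LYP-D3(BJ)/def2-SVP in the gas phase, in free energy (low modes after Grimme, 1 atm), above the separated molecules. The choice of standard state then leaves an 18.4 kcal/mol barrier at ωB97M-V/def2-TZVP//B3LYP-D3(BJ)/def2-SVP in the gas phase, in free energy (harmonic, 1 M), above the separated molecules. With both choices applied, the figure stands as a 19.0 kcal/mol barrier at ωB97M-V/def2-TZVP//B3LYP-D3(BJ)/def2-SVP in the gas phase, in free energy (low modes after Grimme, 1 M), above the separated molecules.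

A second zero for the count is the complex of the two partners. From that zero the saddle point stands at a 12.2 kcal/mol barrier at ωB97M-V/def2-TZVP//B3LYP-D3(BJ)/def2-SVP in the gas phase, in electronic energy, above the complex of the two partners. Free energy from the same zero comes to a 15.3 kcal/mol barrier at ωB97M-V/def2-TZVP//B3LYP-D3(BJ)/def2-SVP in the gas phase, in free energy (harmonic, 1 atm), above the complex of the two partners. Counted from the complex of the two partners the barrier in electronic energy at B3LYP-D3(BJ)/def2-SVP in the gas phase is 6.1 kcal/mol higher than counted from the separated molecules. One caution: in a basis of this size each partner borrows the other's basis functions once the two are close, which lowers the complex and the transition state by a few kcal/mol against the separated molecules (basis-set superposition).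

The step ends with a -105.1 kcal/mol reaction energy at B3LYP-D3(BJ)/def2-SVP in the gas phase, in electronic energy, between the minima at the two ends of the path. The same path carries a -107.6 kcal/mol reaction energy at ωB97M-V/def2-TZVP//B3LYP-D3(BJ)/def2-SVP in the gas phase, in electronic energy, between the minima at the two ends of the path. The two sides also show a -112.1 kcal/mol reaction energy at ωB97M-V/def2-TZVP//B3LYP-D3(BJ)/def2-SVP in the gas phase, in electronic energy, between the separate, relaxed molecules of the two sides. The blind forecast of -73.0 kcal/mol for the reaction energy in electronic energy between the separate, relaxed molecules of the two sides at ωB97M-V/def2-TZVP//B3LYP-D3(BJ)/def2-SVP in the gas phase turned out 39.1 kcal/mol too high.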